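`CC[C@H:8](COC(C)=O)[C:7](=O)[N:3]=[N+:1]=[N-:4]>>CC[C@H:8](COC(C)=O)[N:3]=[C:7]=O.[N:1]#[N:4]`

`CC[CH:8](CC)[C:7](=O)[N:3]=[N+:1]=[N-:4]>>CC[CH:8](CC)[N:3]=[C:7]=O.[N:1]#[N:4]`

Each of the two reactions drawn here, read from left to right, is a Curtius rearrangement.

The acetoxymethyl member and the ethyl member share one reacting core, an acyl azide: the carbonyl carbon C7 is bonded to the saturated carbon C8 and to N3, the end of the azide chain N3, N1, N4. Each reactant is a single neutral molecule, with a formal positive charge on N1 and a formal negative charge on N4. In both reactions the C8-N3 bond forms, and the C8-C7 and N3-N1 bonds break. The C7-N3 bond rises to a double bond, and the N1-N4 bond rises to a triple bond. The one group that is changed sits directly on C8, an atom at which one bond forms and another breaks. In the acetoxymethyl member this group is a methylene carbon bearing an acetate oxygen, and C8 is a stereocentre; in the ethyl member it is an ethyl group, identical to the ethyl group that C8 carries in both members. Each reaction gives two products: molecular nitrogen, made up of N1 and N4, and an isocyanate, in which C8 is bonded to N3 and the changed group stays on C8.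

Each structure is optimised at B3LYP-D3(BJ)/def2-SVP, and the harmonic frequencies are computed on it at the same level; the level and the medium stay the same throughout: B3LYP-D3(BJ)/def2-SVP, in the gas phase; gaps of 1.0 kcal/mol or less are left uncalled; for either member a barrier is the height above the reactant at its lowest located minimum; for the free energies every molecule counts as an ideal gas at 1 atm and 298.15 K.

The acetoxymethyl member comes to a barrier of 35.2 kcal/mol in electronic energy, the ethyl member to one of 33.4 kcal/mol; the gap is 1.8 kcal/mol, and the lower barrier is the ethyl member's.

In free energy one finds a barrier of 30.4 kcal/mol for the acetoxymethyl member and of 30.3 kcal/mol for the ethyl member, a gap of 0.1 kcal/mol: too close to call.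

The change from electronic energy to free energy moves the acetoxymethyl member's barrier by -4.8 kcal/mol and the ethyl member's by -3.1 kcal/mol; the ethyl member's barrier less the acetoxymethyl member's makes a gap of -1.8 kcal/mol before the change and of -0.1 kcal/mol after, a move of 1.7 kcal/mol.

With 297 pairs of 203 reactions of this class counted, a gap moves by 0.4 kcal/mol in the median where a barrier moves by 3.7 kcal/mol (sizes alone), and by 0.6 kcal/mol or less in eight pairs of ten; where the gap is called in electronic energy, in 146 pairs, the order holds in free energy in 126, turns in none and is too close to call in 20; the count takes in this pair too.

Where a further pair of the class comes in, the gap in electronic energy stands for the gap in free energy, give or take 0.6 kcal/mol in eight cases of ten; a single barrier is another matter: its median move, 3.7 kcal/mol, is at least twice the gap's, 0.4 kcal/mol; the 0.6 kcal/mol comes from the spread of the gaps' moves and says nothing of the error of the harmonic treatment.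

For this pair the gap's move is 1.7 kcal/mol: beyond the 0.6 kcal/mol that covers eight cases of ten; the pair's order, called in electronic energy, comes too close to call in free energy.

How often such an estimate holds was counted on some computed cases of the class; for further cases it may hold less often.

Outside that comparison, on the same geometries, the more reliable ωB97M-V/def2-TZVP gives electronic barriers of 27.2 kcal/mol for the acetoxymethyl member and 25.6 kcal/mol for the ethyl member.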